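The bonds I have to make stand in `COC(=O)[C:2]1=[CH:1]C[CH:8]=[CH:7]1.CCC[CH:4]=[O:9]>>CCC[C@@H:4]1[C@@H:8]2C[C@@H:1]([C:2](C(=O)OC)=[CH:7]2)[O:9]1`: C8-C4 forms and C1-O9 forms. I read the left side carefully. The five-membered ring carries the ester group on C2. Its two double bonds are C2-C1 and C8-C7, and a methylene carbon links C1 to C8. The aldehyde carbon C4 bears the propyl group and is double-bonded to O9. Now the right side. C2-C1 drops to a single bond, C8-C7 drops to a single bond, and C4-O9 drops to a single bond. C7-C2 rises to a double bond, with the ester group still on C2. C1 and C8 remain linked through the methylene carbon, and they are now also linked through O9 and C4.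

The step drawn here, read from left to right, is a hetero-Diels-Alder reaction of a diene with a heterodienophile.

I fix the geometries next. The saddle point and the minima on both sides were optimised at B3LYP-D3(BJ)/def2-SVP, in the gas phase. At that saddle point the reacting atoms form a ring of six atoms. The shape is exo, with propyl as the reference group. Two questions are open. How high is the barrier? And how far does that number differ from one level to another?

Energies are given in electronic energy at B3LYP-D3(BJ)/def2-SVP in the gas phase and a barrier is counted from the separated molecules, unless something else is named. On those geometries the step has a barrier that comes to 18.5 kcal/mol above the separated molecules, in electronic energy at B3LYP-D3(BJ)/def2-SVP in the gas phase. Across the whole step the calculation finds a reaction energy of -8.8 kcal/mol between the separate, relaxed molecules of the two sides, in electronic energy at B3LYP-D3(BJ)/def2-SVP in the gas phase.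

I keep the geometries and change the basis set. My next level is a single point on those structures. Here the step has a barrier that comes to 17.3 kcal/mol above the separated molecules, in electronic energy at B3LYP-D3(BJ)/6-31G(d)//B3LYP-D3(BJ)/def2-SVP in the gas phase. The whole step comes out with a reaction energy of -10.0 kcal/mol between the separate, relaxed molecules of the two sides, in electronic energy at B3LYP-D3(BJ)/6-31G(d)//B3LYP-D3(BJ)/def2-SVP in the gas phase. What is the shift? From B3LYP-D3(BJ)/def2-SVP to B3LYP-D3(BJ)/6-31G(d)//B3LYP-D3(BJ)/def2-SVP the barrier, counted from the separated molecules, falls by 1.2 kcal/mol; both barriers are in electronic energy in the gas phase.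

Now I change functional and return to the basis set of the optimisation. Again I take a single point. The step now has a barrier that comes to 21.3 kcal/mol above the separated molecules, in electronic energy at ωB97X-D/def2-SVP//B3LYP-D3(BJ)/def2-SVP in the gas phase. For the two sides I write down a reaction energy of -13.6 kcal/mol between the separate, relaxed molecules of the two sides, in electronic energy at ωB97X-D/def2-SVP//B3LYP-D3(BJ)/def2-SVP in the gas phase. And the shift here? From B3LYP-D3(BJ)/def2-SVP to ωB97X-D/def2-SVP//B3LYP-D3(BJ)/def2-SVP the barrier, counted from the separated molecules, rises by 2.8 kcal/mol; both barriers are in electronic energy in the gas phase.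

One level remains, also a single point on the same structures. I note a barrier that comes to 23.1 kcal/mol above the separated molecules, in electronic energy at ωB97X-D/6-311+G(d,p)//B3LYP-D3(BJ)/def2-SVP in the gas phase. Beside it goes a reaction energy of -9.6 kcal/mol between the separate, relaxed molecules of the two sides, in electronic energy at ωB97X-D/6-311+G(d,p)//B3LYP-D3(BJ)/def2-SVP in the gas phase. I close with the last shift. From B3LYP-D3(BJ)/def2-SVP to ωB97X-D/6-311+G(d,p)//B3LYP-D3(BJ)/def2-SVP the barrier, counted from the separated molecules, rises by 4.6 kcal/mol; both barriers are in electronic energy in the gas phase.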